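What does it cost to make the one new carbon-carbon bond in this step? Here it is as drawn: `[CH2:7]=[CH:1]COc1c(ccc([c:4]1)N)C(=O)N[C@H]1CCN2[C@H](CCC[C@H]2C)C1>>c1cc(C(N[C@H]2CCN3[C@@H](C2)CCC[C@H]3C)=O)c2[c:4]([CH2:7][CH:1]CO2)c1N`.

As drawn, the step is a six-membered ring closure by an aryl radical onto an allyl group.

Start with the reactant. C4 is the ring carbon that carries no hydrogen, and it has two neighbours of interest: the carbon bearing the amino group and the carbon bearing the ether oxygen. From that oxygen hangs the allyl group, with a methylene carbon, then C1, then the terminal carbon C7. The amide group, with its fused two-ring amine, stands on the ring carbon at the far side of the oxygen-bearing carbon, and nothing in it changes as drawn.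

Now the bonds. C7-C4 forms, and no bond breaks. C7-C1 falls to a single bond, and C1 carries the open valence in the product. The new ring in the product holds six atoms, the ether oxygen among them.

How close do C7 and C4 come at the transition state, and how much has the double bond stretched? The computation shows C7-C4 of length 2.31 Å at the saddle point, with C7-C1 of length 1.35 Å in the transition state. The reactant has a C7-C1 distance of 1.32 Å at the reactant end. The product has C7-C4 measuring 1.51 Å in the path's last minimum, with C7-C1 measuring 1.48 Å at the path's end.

Now the energies. For these, barriers start from the reactant-side minimum, in gas-phase electronic energy. Both energies and geometries come from a neural network potential, OrbMol v2.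

How high is the climb? The step has an 8.7 kcal/mol barrier. And where does it finish? Next comes a reaction energy that comes to -37.9 kcal/mol between the path's two minima. A single initial conformer lies behind the barrier. The potential aims to copy ωB97M-V with def2-TZVPD.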